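In the step `CS[C:3]1=[CH:9][C@@H:10]2[O:4][C:8](=O)[C@@:11]1(C(F)(F)F)[CH:2]=[CH:7]2>>O=[C:8]=[O:4].CS[c:3]1[c:11](C(F)(F)F)[cH:2][cH:7][cH:10][cH:9]1`, a trifluoromethyl group sits on C11 and a methylthio group sits on the neighbouring carbon, C3. C8 is a carbonyl carbon bonded to C11 and to O4, and O4 links it to C10, which bears one hydrogen.

The step drawn here, read from left to right, is a retro-Diels-Alder loss of carbon dioxide from the bicyclic adduct of a 2-pyrone and an alkyne.

What is the reactant, `CS[C:3]1=[CH:9][C@H:10]2[CH:7]=[CH:2][C@:11]1(C(F)(F)F)[C:8](=O)[O:4]2`, as a framework? Its bridgeheads are C10 and C11. Between them run three bridges: one holds the C3-C9 double bond, one holds the C2-C7 double bond, and one is the cyclic ester unit of C8 and O4.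

What stands on the product side? There are two separate molecules. `O=[C:8]=[O:4]` is carbon dioxide, made up of C8, O4 and the carbonyl oxygen of the reactant. `CS[c:3]1[cH:9][cH:10][cH:7][cH:2][c:11]1C(F)(F)F` is a benzene ring with the trifluoromethyl group on C11 and the methylthio group on the adjacent ring atom C3. Its other ring atoms, C2, C7, C10 and C9, bear one hydrogen each.

Which bonds are gone, and which are new? C11-C8 and C10-O4 break. No pair of atoms that was unbonded in the reactant becomes bonded in the products.

What becomes of the bonds that remain between the reacting atoms? O4-C8 rises to a double bond. C11-C2, C11-C3, C7-C10 and C10-C9 are single bonds in the reactant and gain double-bond character as bonds of the benzene ring. C2-C7 and C3-C9, drawn double in the reactant, are ring bonds of that same benzene ring in the product.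

The geometries come from B3LYP-D3(BJ)/def2-SVP and stay the same at both levels; each reaction energy is taken between the separate, relaxed molecules of the two sides; electronic energies in the gas phase are used throughout. This step's reaction energy reads -54.2 kcal/mol at B3LYP/def2-SVP and -47.6 kcal/mol at B3LYP-D3(BJ)/def2-SVP: a shift of +6.6 kcal/mol. Within the class, over 367 counted steps, the shift has its median at +5.7 kcal/mol; +5.4 kcal/mol to +6.4 kcal/mol holds eight of ten; this step, one of those counted, lies over that span. On a further step of the class, add 5.7 kcal/mol to its reaction energy at B3LYP/def2-SVP to estimate the one at B3LYP-D3(BJ)/def2-SVP; 0.7 kcal/mol is the margin (how far that span reaches from its median); that margin is on the change of level alone. Worked on this step, -54.2 kcal/mol plus 5.7 kcal/mol makes -48.5 kcal/mol, against -47.6 kcal/mol at B3LYP-D3(BJ)/def2-SVP; the two values lie 0.9 kcal/mol apart, outside the margin.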